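At the reactant end of the path no bond has yet changed, and the drawing of the step states what must happen: `C[N:2]=[N+:9]=[N-:5].C[C:1]#[C:4]c1ccc(C#N)cc1>>C[n:2]1[n:9][n:5][c:1](C)[c:4]1-c1ccc(C#N)cc1`. The step drawn here, read from left to right, is a 1,3-dipolar cycloaddition of an azide to an alkyne.

The azide is a chain of three nitrogen atoms. N2 carries the methyl group, N9 stands in the middle with a formal positive charge, and N5 stands at the end with a formal negative charge. The alkyne has a triple bond between C1 and C4. C1 carries a methyl group, and C4 carries a benzene ring with a cyano group on it. Two bonds form, N2-C4 and N5-C1. The drawing fixes which end of the azide meets which end of the alkyne: N2, with its methyl group, is joined to the carbon bearing the benzene ring, and N5 to the carbon bearing the methyl group. The product as drawn holds a five-membered ring of three nitrogen atoms and two carbon atoms, and the formal charges of the azide are gone. N9 stays in that ring between N2 and N5, with no new bond of its own. The cyano group and the benzene ring are drawn alike on both sides. The drawings leave open where the transition state lies on the path and how high it stands.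

Energies are given in electronic energy at B3LYP-D3(BJ)/def2-SVP in the gas phase, unless something else is named, and a barrier is counted from the complex of the two partners. Charges are IAO charges and bond orders are Wiberg bond orders in the IAO basis.

The atoms to look at are N2 and C4 on one side, N5 and C1 on the other. 26% into the stretch of the path in which the bonds change, the electronic energy at B3LYP-D3(BJ)/def2-SVP in the gas phase stands at 21.3 kcal/mol above the complex of the two partners; N2-C4 is 2.27 Å long (bond order 0.21), N5-C1 is 2.18 Å long (0.27).

Where does the transition state lie? The transition state lies at 29% of the stretch of the path in which the bonds change.

How high is the barrier? The calculation gives a barrier in electronic energy above the complex of the two partners at B3LYP-D3(BJ)/def2-SVP in the gas phase that comes to 21.6 kcal/mol. Beside it stands a barrier in electronic energy above the complex of the two partners at ωB97M-V/def2-TZVP//B3LYP-D3(BJ)/def2-SVP in the gas phase that comes to 24.9 kcal/mol.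

How far have the bond changes come at the transition state? Judged by how far the bond changes have come at the transition state, 22% on average (under 40% early, over 60% late), the transition state is early; the per cent of the stretch says where it lies on the way, which is another measure. Along the path the bonds change in one stage.

The bonds to look at again are N2-C4 and N5-C1. 97% into the stretch of the path in which the bonds change, the electronic energy at B3LYP-D3(BJ)/def2-SVP in the gas phase stands at 45.5 kcal/mol below the complex of the two partners; N2-C4 is 1.48 Å long (bond order 1.13), N5-C1 is 1.39 Å long (1.27). The point at 97% of that stretch is not the path's end: its energy stands 18.7 kcal/mol above the minimum at the product end of the path. The calculation finds a reaction energy in electronic energy between the minima at the two ends of the path at B3LYP-D3(BJ)/def2-SVP in the gas phase that comes to -64.2 kcal/mol.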